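In `[N-:2]=[N+:9]=[O:8].CC(=O)N(C)[C:1](C)=[CH2:3]>>CC(=O)N(C)[C@@:1]1(C)[O:8][N:9]=[N:2][CH2:3]1`, the ring in which the bonds change holds five atoms at the saddle point: O8, N9, N2, C3 and C1. The step drawn here, read from left to right, is a 1,3-dipolar cycloaddition of nitrous oxide to an alkene.

What can the structures alone establish? Nitrous oxide enters through both of its ends, O8 and N2, with N9 between them. The alkene enters through C1, which carries a methyl group and the amide nitrogen, and through C3, its methylene end. O8-C1 is a new bond, and N2-C3 is a new bond. C1-C3 drops to a single bond, and O8-N9 drops to a single bond. The drawing settles which atoms are joined to which, and there its testimony ends.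

Three things stay open. How high does the saddle point stand above the separated molecules? How much energy lies between the two sides of the step? And how far does each answer differ from level to level?

Any answer needs structures to stand on. The saddle point and the minima on both sides were optimised at B3LYP-D3(BJ)/def2-SVP, and every other level below is a single point on those geometries. Unless something else is named, barriers are counted from the separated molecules and given in electronic energy, in the gas phase, at B3LYP-D3(BJ)/def2-SVP.

What stands at the top of the path, then? The calculation finds a 23.9 kcal/mol barrier in electronic energy above the separated molecules at B3LYP-D3(BJ)/def2-SVP in the gas phase. And the two ends of the path? The step carries a -5.6 kcal/mol reaction energy in electronic energy between the separate, relaxed molecules of the two sides at B3LYP-D3(BJ)/def2-SVP in the gas phase.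

Those two numbers belong to one level, and a careful reader asks for another before quoting them. The next question is what a second level gives on the same structures. Its single points yield a 32.4 kcal/mol barrier in electronic energy above the separated molecules at M06-2X/def2-TZVP//B3LYP-D3(BJ)/def2-SVP in the gas phase. For the two ends of the path, they yield a -8.9 kcal/mol reaction energy in electronic energy between the separate, relaxed molecules of the two sides at M06-2X/def2-TZVP//B3LYP-D3(BJ)/def2-SVP in the gas phase. What is the shift against the geometry's own level? In electronic energy in the gas phase, the change from B3LYP-D3(BJ)/def2-SVP to M06-2X/def2-TZVP//B3LYP-D3(BJ)/def2-SVP raises the barrier, counted from the separated molecules, by 8.5 kcal/mol.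

A third level remains to be asked, again on the same structures. Its single points yield a 30.0 kcal/mol barrier in electronic energy above the separated molecules at ωB97M-V/def2-TZVP//B3LYP-D3(BJ)/def2-SVP in the gas phase. For the two ends of the path, they yield a -11.2 kcal/mol reaction energy in electronic energy between the separate, relaxed molecules of the two sides at ωB97M-V/def2-TZVP//B3LYP-D3(BJ)/def2-SVP in the gas phase. And the shift this time? In electronic energy in the gas phase, the change from B3LYP-D3(BJ)/def2-SVP to ωB97M-V/def2-TZVP//B3LYP-D3(BJ)/def2-SVP raises the barrier, counted from the separated molecules, by 6.1 kcal/mol.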